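`N/[CH:1]=[CH:6]/[C:5](=O)[CH3:9]`

Let us draw the ring in which the bonds change: four atoms, C9, C1, C6 and C5. In the reactant `N/[CH:1]=[CH:6]/[C:5](=O)[CH3:9]` the methyl carbon C9 is bonded to the carbonyl carbon C5, C5 is bonded to C6, and C6 is double-bonded to C1, which bears the amino group. In the product `N[C@H:1]([CH:6]=[C:5]=O)[CH3:9]` the methyl group is bonded to C1, and C5 is left with only two neighbours, its oxygen and C6.

What has to happen between these two pictures? C9-C5 breaks. C9-C1 forms. C5-C6 rises to a double bond, and C6-C1 drops to a single bond. So the methyl group changes its place from one side of the three-carbon unit to the other, and C1 becomes a stereocentre with four different partners.

We write our questions on the board. How long are the two bonds to C9 at the saddle point? What share of its change has each made there? Which side does the saddle point look like? And how high is the barrier for a methyl group held between two carbons?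

The energies are electronic energies at B3LYP-D3/TZVP in the gas phase, each side as the set optimised it: the energies and the saddle point come from the RGD1 data set, which assigned the saddle point to this reaction with a trained classifier and reports no path followed from it at a DFT level. Ours are the bond orders (Wiberg, IAO basis) and the IAO charges, at B3LYP-D3(BJ)/def2-SVP on the set's geometries.

We take the distances as our opening question, and the optimised saddle point shows C9-C1 at 2.23 Å and C9-C5 at 2.08 Å at the transition state. On the share of each bond: C9-C1 has made 36% of its change in bond order, and C9-C5 has made 60% of its change in bond order. For the pair we also note that the two forming and breaking bonds have made 48% of their change in bond order on average. The two bonds of the backbone come next, and here we find C5-C6 with a bond order of 1.51 and C6-C1 with a bond order of 1.12. On the question of which side it looks like, this is a central transition state.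

Now the energies. The calculation gives a barrier of 72.5 kcal/mol above the reactant. Next comes a reaction energy that comes to 17.2 kcal/mol. For the way back, there is a 55.3 kcal/mol reverse barrier above the product.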